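`CCOC(=O)N1CC[C:1](=[O+:7][O-:5])[CH2:2]C1`

As someone who makes molecules, I look at what hangs where. The starting material is a six-membered ring with one nitrogen, and that nitrogen carries an ethoxycarbonyl group. C1 is the ring carbon opposite the nitrogen. It carries a chain of two oxygens: C1 is double-bonded to O7, O7 bears the formal plus charge, and O5 at the end bears the formal minus charge. Next to C1 stands C2, a ring methylene carbon, and one of its two hydrogens is H2.

The reaction as drawn is `CCOC(=O)N1CC[C:1](=[O+:7][O-:5])[CH2:2]C1>>CCOC(=O)N1CC[C:1]([O:7][OH:5])=[CH:2]C1`.

Now compare the two sides. H2 has left C2 and sits on O5, so the chain on C1 ends as a hydroperoxide. H2-O5 forms and H2-C2 breaks. C2-C1 rises to a double bond and C1-O7 drops to a single bond. Both formal charges are gone on the right, while the nitrogen and its ethoxycarbonyl group look the same on both sides. The step drawn here, read from left to right, is a 1,4-shift of a hydrogen from the syn alkyl group of a carbonyl oxide to its end oxygen.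

Three questions stay open for anyone planning around this step. How high is its barrier? How much does that figure differ from one level of theory to the next? And how much energy lies between the two ends?

The saddle point and the minima on both sides were optimised at B3LYP-D3(BJ)/def2-SVP, and every other level here is a single point on those geometries. The level is B3LYP-D3(BJ)/def2-SVP in the gas phase, the energies are given in electronic energy and a barrier is counted from the reactant at its lowest located minimum, unless something else is named.

The shifts come ahead of the barriers, one level at a time. From B3LYP-D3(BJ)/def2-SVP to M06-2X/6-31G(d)//B3LYP-D3(BJ)/def2-SVP the barrier, counted from the reactant at its lowest located minimum, rises by 1.6 kcal/mol; both barriers are in electronic energy in the gas phase. The next level keeps the functional of that one and changes the basis set. From B3LYP-D3(BJ)/def2-SVP to M06-2X/def2-TZVP//B3LYP-D3(BJ)/def2-SVP the barrier, counted from the reactant at its lowest located minimum, moves by 0.6 kcal/mol: the two values count as about the same; both barriers are in electronic energy in the gas phase. Then comes another functional. From B3LYP-D3(BJ)/def2-SVP to PBE0-D3(BJ)/def2-TZVP//B3LYP-D3(BJ)/def2-SVP the barrier, counted from the reactant at its lowest located minimum, moves by 0.9 kcal/mol: the two values count as about the same; both barriers are in electronic energy in the gas phase. One further functional with its own basis set closes the series. From B3LYP-D3(BJ)/def2-SVP to ωB97X-D/6-311+G(d,p)//B3LYP-D3(BJ)/def2-SVP the barrier, counted from the reactant at its lowest located minimum, rises by 2.1 kcal/mol; both barriers are in electronic energy in the gas phase.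

Now the barriers themselves, in the same order of levels. Level after level on the same structures (the saddle point and the minima on both sides, from B3LYP-D3(BJ)/def2-SVP), the barrier in electronic energy above the reactant at its lowest located minimum in the gas phase reads 15.8 kcal/mol at B3LYP-D3(BJ)/def2-SVP, 17.4 kcal/mol at M06-2X/6-31G(d), 16.4 kcal/mol at M06-2X/def2-TZVP, 14.9 kcal/mol at PBE0-D3(BJ)/def2-TZVP and 17.9 kcal/mol at ωB97X-D/6-311+G(d,p).

The last question concerns the two ends of the step, the ring with the carbonyl oxide and the ring with the hydroperoxide. The step carries a -18.3 kcal/mol reaction energy in electronic energy between the reactant and the product, each at its lowest located minimum at B3LYP-D3(BJ)/def2-SVP in the gas phase. Beside it stands a -20.3 kcal/mol reaction energy in electronic energy between the reactant and the product, each at its lowest located minimum at M06-2X/6-31G(d)//B3LYP-D3(BJ)/def2-SVP in the gas phase. Then comes a -22.6 kcal/mol reaction energy in electronic energy between the reactant and the product, each at its lowest located minimum at M06-2X/def2-TZVP//B3LYP-D3(BJ)/def2-SVP in the gas phase. The series closes with a -18.1 kcal/mol reaction energy in electronic energy between the reactant and the product, each at its lowest located minimum at PBE0-D3(BJ)/def2-TZVP//B3LYP-D3(BJ)/def2-SVP in the gas phase and a -18.1 kcal/mol reaction energy in electronic energy between the reactant and the product, each at its lowest located minimum at ωB97X-D/6-311+G(d,p)//B3LYP-D3(BJ)/def2-SVP in the gas phase.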